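`C[C:2](C(=[OH+])[C:3](C)=[CH2:9])=[CH2:1]`

One bond has to be made here, C1-C9, and none has to be broken outright, in the step `C[C:2](C(=[OH+])[C:3](C)=[CH2:9])=[CH2:1]>>C[C+:2]1C(O)=[C:3](C)[CH2:9][CH2:1]1`. C1-C2 and C3-C9 are both drawn double on the left, and each drops to a single bond on the right.

As drawn, from left to right, this step is a Nazarov cyclisation.

Take the left side as you would any drawing. The middle carbon carries an oxygen through a double bond, and that oxygen holds a hydrogen and the positive charge. Two arms hang on the middle carbon. One arm is C2, with a methyl group and the methylene end C1; the other is C3, with a methyl group and the methylene end C9. On the right, C1 and C9 are joined. The product carries a ring of five carbons. Its oxygen is a hydroxyl group, the middle carbon has its double bond to C3, and the positive charge is drawn on C2. C2 and C3 each keep their methyl group.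

Now the ground rules for the numbers: energies are given in electronic energy at B3LYP-D3(BJ)/def2-SVP in the gas phase, unless something else is named, and a barrier is counted from the minimum at the reactant end of the path. Likewise, by bond order is meant the Wiberg bond order in the IAO basis.

In the calculation, the path runs in one stage. The atoms to watch are C1 and C9, the two methylene ends. 26% into the stretch of the path in which the bonds change, the electronic energy at B3LYP-D3(BJ)/def2-SVP in the gas phase stands at 9.6 kcal/mol above the minimum at the reactant end of the path; C1-C9 is 2.43 Å long (bond order 0.21).

Where does the transition state lie? The transition state lies at 43% of the stretch of the path in which the bonds change.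

How much energy does it take to reach that saddle point? The calculated climb comes out as an 11.6 kcal/mol barrier in electronic energy above the minimum at the reactant end of the path at B3LYP-D3(BJ)/def2-SVP in the gas phase. Beside it stands a 12.4 kcal/mol barrier in electronic energy above the minimum at the reactant end of the path at ωB97M-V/def2-TZVP//B3LYP-D3(BJ)/def2-SVP in the gas phase.

How far has the bond change come by then? Judged by how far the bond change has come at the transition state, 35% (under 40% early, over 60% late), the transition state is early; the per cent of the stretch says where it lies on the way, which is another measure.

How long is C1-C9 at the transition state, and what bond order has it reached? 43% into the stretch of the path in which the bonds change, the electronic energy at B3LYP-D3(BJ)/def2-SVP in the gas phase stands at 11.6 kcal/mol above the minimum at the reactant end of the path; C1-C9 is 2.23 Å long (bond order 0.38).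

At which point of the stretch does C1-C9 pass the middle of its change? C1-C9 reaches half of its change at 54% of the stretch of the path in which the bonds change.

On the far side of the barrier, the atoms to look at are still C1 and C9. 96% into the stretch of the path in which the bonds change, the electronic energy at B3LYP-D3(BJ)/def2-SVP in the gas phase stands at 11.8 kcal/mol below the minimum at the reactant end of the path; C1-C9 is 1.58 Å long (bond order 0.95).

The point at 96% of that stretch is not the path's end: its energy stands 8.7 kcal/mol above the minimum at the product end of the path. The step as a whole carries a -20.5 kcal/mol reaction energy in electronic energy between the minima at the two ends of the path at B3LYP-D3(BJ)/def2-SVP in the gas phase.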